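`O=[C:9]1[CH:4]=[C:2](c2ccccc2)[C@@H:1]1Oc1ccccc1>>O=[C:9]=[CH:4]/[C:2](c1ccccc1)=[CH:1]/Oc1ccccc1`

`O=[C:9]1[CH:4]=[C:2](c2ccccc2)[C@H:1]1C1OCCO1>>O=[C:9]=[CH:4]/[C:2](c1ccccc1)=[CH:1]/C1OCCO1`

Each of the two reactions drawn here, read from left to right, is an electrocyclic ring opening of a cyclobutenone to a vinylketene.

The single change between the two structures is the group on C1: the phenoxy member carries a phenoxy group there, bound through its oxygen, and the 1,3-dioxolan-2-yl member carries a 1,3-dioxolan-2-yl group, bound through the ring carbon flanked by the two ring oxygens. Each reactant has a four-membered ring of carbon atoms that holds a ketone and one ring double bond. Around this ring, C9 bears the carbonyl oxygen, C4 bears a hydrogen, C2 bears a phenyl group, and C1 bears a hydrogen and the varied group. C4 and C2 share the ring double bond, and C1 is a stereocentre joined to both C2 and C9. In both reactions one bond breaks, C9-C1, and no bond forms. C9-C4 rises to a double bond, C2-C1 rises to a double bond, and C4-C2 drops to a single bond. The varied group stands directly on C1, one end of the breaking bond. No bond within the varied group changes in either drawing. Each product is an open chain: a vinylketene with the ketene unit at C9 and C4, the phenyl group on C2, and the varied group on the alkene end, C1.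

Gaps of 1.0 kcal/mol or less are left uncalled; either member's barrier starts from the reactant at its lowest located minimum; electronic energy and the gas phase hold for every barrier here; one set of geometries, from B3LYP-D3(BJ)/def2-SVP, serves both levels.

The phenoxy member's barrier stands at 25.2 kcal/mol and the 1,3-dioxolan-2-yl member's at 28.3 kcal/mol at B3LYP/def2-SVP; between the two lies a gap of 3.1 kcal/mol, the phenoxy member being the lower.

The barriers at B3LYP-D3(BJ)/def2-SVP are 21.8 kcal/mol for the phenoxy member and 26.6 kcal/mol for the 1,3-dioxolan-2-yl member: the two lie 4.8 kcal/mol apart, and the phenoxy member has the lower barrier.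

From B3LYP/def2-SVP to B3LYP-D3(BJ)/def2-SVP the phenoxy member's barrier moves by -3.4 kcal/mol and the 1,3-dioxolan-2-yl member's by -1.7 kcal/mol; the 1,3-dioxolan-2-yl member's barrier less the phenoxy member's makes a gap of +3.1 kcal/mol before the change and of +4.8 kcal/mol after, a move of 1.7 kcal/mol.

Across 350 counted pairs of 307 reactions in this class, a barrier's move has a median size of 0.6 kcal/mol, a gap's move one of 0.3 kcal/mol, and eight of ten gaps move by no more than 0.7 kcal/mol; where the gap is called at B3LYP/def2-SVP, in 221 pairs, the order holds at B3LYP-D3(BJ)/def2-SVP in 211, turns in none and is too close to call in 10; this pair is one of those counted.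

With a further pair of the class in view, the gap at B3LYP/def2-SVP stands for the gap at B3LYP-D3(BJ)/def2-SVP, give or take 0.7 kcal/mol in eight cases of ten; a single barrier is another matter: its median move, 0.6 kcal/mol, is at least twice the gap's, 0.3 kcal/mol; these numbers are on the change of level alone, not on how true either level is.

The gap of this pair moves by 1.7 kcal/mol, which lies beyond the 0.7 kcal/mol of eight in ten; the phenoxy member has the lower barrier at B3LYP/def2-SVP and at B3LYP-D3(BJ)/def2-SVP alike: the order holds.

How often such an estimate holds was counted on some computed cases of the class; for further cases it may hold less often.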